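All the forecaster had to work with was the drawn reaction, `C=[C:4](C)[CH2:5][O:6][CH:8](O)[CH3:1]>>O[CH:8]=[CH2:1].[O:6]=[CH2:5].C=[CH:4]C`, the list of bonds that change, and the method to be used. It had no geometry, no energy and no bond order of any kind.

The drawing itself says a good deal. The starting material `C=[C:4](C)[CH2:5][O:6][CH:8]([CH3:1])O` falls apart into three molecules: `[CH2:1]=[CH:8]O`, `[CH2:5]=[O:6]` and `C=[CH:4]C`. The hydrogen H1 leaves the methyl carbon C1 and ends up on the alkene carbon C4. The bond C1-H1 breaks, C8-O6 breaks and C5-C4 breaks, while C4-H1 forms. In return C8-C1 rises to a double bond and C5-O6 rises to a double bond. The reacting atoms H1, C1, C8, O6, C5 and C4 form a ring of six atoms. The terminal methylene group on C4 and the methyl group on C4 are drawn the same on both sides of the arrow.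

The forecaster reasoned that the double bond at C4 would give the arriving hydrogen no help, since it stays in place while C4 swaps one partner for another. It reasoned that the step should therefore pay the whole price of cutting a carbon-carbon single bond while the hydrogen is only partly across. It expected a barrier well above that of a true retro-ene reaction, and it thought that the hydroxyl group on C8 would soften the cost somewhat by helping to push O6 out. The forecaster argued that splitting one molecule into three should cost energy, so that the saddle point should lie toward the products. It expected the hydrogen to be past the middle of its journey toward C4, with a forming bond still clearly stretched beyond a normal bond of carbon to hydrogen. The forecaster thought that the bond from C5 to C4 should be substantially stretched, since it pictured the carbonyl group as forming and the hydrogen as already largely attached.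

Now to the optimised saddle point, beginning with the hydrogen in flight. The structure has C4-H1 at 1.31 Å at the transition state, against C4-H1 at 1.10 Å at the product end of the path. On this distance, the blind forecast of 1.40 Å for C4-H1 at the transition state came out 0.09 Å too long, which counts as a hit. On the side that the hydrogen is leaving, C1-H1 at the transition state, 1.44 Å, is longer than C4-H1, 1.31 Å. The vibration that carries the molecule over the top has a single imaginary frequency of 1218i cm-1. Within that motion, of the stretching of the four forming and breaking bonds in the imaginary mode, C1-H1 makes up 53%, and of the stretching of the four forming and breaking bonds in the imaginary mode, C4-H1 makes up 43%.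

The carbon skeleton comes next. The bond that releases the formaldehyde carbon starts with C5-C4 at 1.52 Å at the reactant end of the path and is found as C5-C4 at 1.97 Å at the transition state. The forecast of 2.15 Å for C5-C4 came out 0.18 Å too long. The ether bond on the other side of the oxygen goes from C8-O6 at 1.43 Å at the reactant end of the path to C8-O6 at 2.07 Å at the transition state.

How far has each bond come at that point? A word on the bookkeeping: the charges are IAO charges and the bond orders are of Wiberg's kind, in the IAO basis, at B3LYP-D3(BJ)/def2-SVP. By that count, C4-H1 stands at 52% of its change in bond order at the transition state, and C5-C4 stands at 53% of its change in bond order. On the same scale, C1-H1 stands at 60% of its change in bond order, and C8-O6 stands at 69% of its change in bond order. The two bonds that take on double-bond character show a bond order of 1.36 for C8-C1 and a bond order of 1.46 for C5-O6. Over the whole set, on average the four forming and breaking bonds stand at 59% of their change in bond order. As for where the saddle point sits along the way, the blind forecast that the transition state would be late does not hold: the saddle point is central. About the course of the path, the path has a single stage.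

That leaves the energies, and here the convention has to be named: barriers are counted from the minimum at the reactant end of the path; unless something else is named they are given in electronic energy, in the gas phase, at ωB97M-V/def2-TZVP//B3LYP-D3(BJ)/def2-SVP. Going from the starting material to the three fragments comes out as a 35.2 kcal/mol reaction energy in electronic energy between the minima at the two ends of the path at ωB97M-V/def2-TZVP//B3LYP-D3(BJ)/def2-SVP in the gas phase. For the climb to the six-membered saddle point the calculation gives a barrier of 93.1 kcal/mol in electronic energy above the minimum at the reactant end of the path at ωB97M-V/def2-TZVP//B3LYP-D3(BJ)/def2-SVP in the gas phase. Set against that figure, the blind forecast of 62.0 kcal/mol for the barrier in electronic energy above the minimum at the reactant end of the path at ωB97M-V/def2-TZVP//B3LYP-D3(BJ)/def2-SVP in the gas phase came out 31.1 kcal/mol too low.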